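The reactant `C=[C:4](O[CH2:3][C:2]#N)[NH:6]C` has one central carbon, C4. It carries a terminal methylene group through a double bond, an oxygen and the nitrogen N6. N6 bears a methyl group and one hydrogen. The oxygen is bonded to the methylene carbon C3, and C3 is bonded to C2, the carbon of the cyano group.

Which bonds have to change? The products are `C=[C:4]1O[CH2:3]1` and `C[NH:6][C:2]#N`. In the three-membered ring C3, C4 and the oxygen are bonded to one another, so C3-C4 forms. The cyano carbon sits on nitrogen in the second product, so N6-C2 forms. To allow this, C3-C2 breaks and N6-C4 breaks. The four reacting atoms C2, C3, C4 and N6 make a ring of four atoms at the transition state.

What would one expect from the structures alone? The forecaster reasoned that the lone pair on nitrogen feeds into the alkene and that C4 would therefore be a poor partner for an incoming carbon. The forecaster argued that the cyano group should make C2 open to attack by nitrogen and should steady negative charge growing on C3 as C3-C2 stretches, though the second claim is probably mistaken, since the cyano group is itself leaving C3. The forecaster thought that closing a small ring beside an exocyclic double bond would be a reluctant motion. From this it expected the breaking C3-C2 to be further along than the forming C3-C4, with both bonds stretched at the saddle point. The forecaster judged that a four-centre exchange of two single bonds without any solvent should have a very high barrier.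

How long are the four bonds at the saddle point? The calculation gives C3-C4 at 1.78 Å and N6-C2 at 1.42 Å and C3-C2 at 2.49 Å and N6-C4 at 1.58 Å at the transition state. On the forming carbon-carbon bond: the forecast of 2.12 Å for C3-C4 came out 0.34 Å too long. On the breaking carbon-carbon bond: the forecast of 2.05 Å for C3-C2 came out 0.44 Å too short.

How far has each bond come? A word on the measure: bond orders are Wiberg bond orders in the IAO basis and charges are IAO charges, at B3LYP-D3(BJ)/def2-SVP on the data set's geometries. For the pair around C3, C3-C2 stands at 88% of its change in bond order at the transition state, and C3-C4 stands at 46% of its change in bond order. On these two bonds: the blind forecast that C3-C2 would be further along than C3-C4 at the transition state holds: at the transition state, C3-C2 is further along than C3-C4. For the pair around N6, N6-C2 stands at 80% of its change in bond order at the transition state, and N6-C4 stands at 36% of its change in bond order. The bond orders themselves give the same kind of contrast: the bond order of N6-C4 at the transition state, 0.74, is larger than that of C3-C2, 0.12, and the bond order of C3-C4 at the transition state, 0.47, is smaller than that of N6-C2, 0.98.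

Is the change spread evenly over the four bonds? The calculation gives a synchronicity of 0.77 at the transition state, and on average the four forming and breaking bonds stand at 63% of their change in bond order at the transition state. On the position of the saddle point between the two sides: this is a late transition state.

Where does the charge sit on the atoms that C3-C2 joins in the reactant? The calculation puts -0.30 e on C3 at the transition state and 0.17 e on C2.

How high is the barrier? For what follows, unless something else is named, an energy here is an electronic energy at B3LYP-D3/TZVP in the gas phase, and a barrier is counted from the reactant as the data set optimised it on its own. Bond orders and charges are ours, at B3LYP-D3(BJ)/def2-SVP on the geometries of the RGD1 data set; the energies are that set's own, at B3LYP-D3/TZVP; the set assigned the saddle point to this reaction with a trained classifier, and it reports no path followed from it at a DFT level. The calculation gives a barrier of 110.4 kcal/mol in electronic energy at B3LYP-D3/TZVP in the gas phase (above the reactant as the data set optimised it on its own). On that height: the blind forecast of 55.0 kcal/mol for the barrier in electronic energy at B3LYP-D3/TZVP in the gas phase (above the reactant as the data set optimised it on its own) came out 55.4 kcal/mol too low.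

How do the two sides compare? The calculation gives a reaction energy of 38.9 kcal/mol in electronic energy at B3LYP-D3/TZVP in the gas phase (between the molecules of the two sides, each as the data set optimised it on its own). For the way back it gives a reverse barrier in electronic energy at B3LYP-D3/TZVP in the gas phase (above the separate products, each as the data set optimised it on its own) that comes to 71.5 kcal/mol.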